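`FC(F)[C:4](=[CH2:5])[N-:2][N+:6]#[C:8]c1ccccc1>>FC(F)[C:4]1=[N:2][N:6]=[C:8](c2ccccc2)[CH2:5]1`

`c1ccc([C:8]#[N+:6][N-:2][C:4](c2ccoc2)=[CH2:5])cc1>>c1ccc([C:8]2=[N:6][N:2]=[C:4](c3ccoc3)[CH2:5]2)cc1`

One class holds both reactions shown: taken from left to right as drawn, either one is a 1,5-electrocyclisation of an N-vinyl nitrile imine.

The difluoromethyl member and the 3-furyl member share one chain of five atoms: C5, a methylene end, is double-bonded to C4; C4 is bonded to N2, N2 to N6, and N6 to C8, which carries a phenyl group. The left-hand side of each reaction is this open chain, with a formal negative charge on N2, a formal positive charge on N6 and a triple bond between N6 and C8. The right-hand side of each reaction is a neutral molecule built on a five-membered ring with two adjacent nitrogen atoms. The right-hand side has one bond that the left-hand side lacks: C8-C5 forms, joining the two ends of the chain. No bond between two atoms is lost outright. C4-C5 drops to a single bond. N2-C4 rises to a double bond. C8-N6, triple on the left-hand side, is double on the right-hand side. Both formal charges are gone. The one group that is changed sits on C4: the difluoromethyl member carries there a carbon bearing two fluorine atoms and one hydrogen, the 3-furyl member a furan ring joined through its carbon at position three. On each side of each reaction this group is attached directly to C4, an atom whose bonds change, and on the right-hand side it stands outside the new ring.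

Neither the kind of energy nor the level changes: each number is an electronic reaction energy at B3LYP-D3(BJ)/def2-SVP; the same structures, those optimised in the gas phase, are used in both media; one definition serves both members: right-hand side less left-hand side, taken between the reactant and the product, each at its lowest located minimum; reaction energies are ranked with their signs, the more negative being the lower, and not ranked at 1.0 kcal/mol or less apart.

In the gas phase the difluoromethyl member shows a reaction energy of -38.7 kcal/mol, the 3-furyl member one of -41.3 kcal/mol: a difference of 2.6 kcal/mol, and the 3-furyl member lies lower.

The difluoromethyl member's reaction energy in a conductor-like polarizable continuum model of acetonitrile amounts to -41.7 kcal/mol, the 3-furyl member's to -45.1 kcal/mol; the 3-furyl member's reaction energy is the lower of the two, by 3.4 kcal/mol.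

The difference, the 3-furyl member's reaction energy less the difluoromethyl member's, is what a formal exchange would cost or give: the 3-furyl member's reaction forwards together with the difluoromethyl member's backwards.

The difluoromethyl member's reaction energy shifts by -3.0 kcal/mol between the gas phase and the conductor-like model of acetonitrile; the 3-furyl member's shifts by -3.8 kcal/mol: the difference goes from -2.6 kcal/mol to -3.4 kcal/mol, a change of 0.8 kcal/mol.

From 59 reactions of this class 86 pairs were formed and counted: a pair's difference changes by a median of 0.5 kcal/mol, against 3.5 kcal/mol for a reaction energy alone, both as sizes; in eight pairs out of ten the change is 1.0 kcal/mol or less; for the 54 pairs that can be ranked in the gas phase, the ranking in the conductor-like model of acetonitrile is the same in 44, reversed in none and too close to call in 10; that count includes this pair.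

On a further pair from this class, the difference in the gas phase is kept as the estimate in the conductor-like model of acetonitrile, with 1.0 kcal/mol either way covering eight cases out of ten; the ranking is kept in 44 of 54 ranked pairs; one reaction energy alone shifts by 3.5 kcal/mol in the median, at least double the 0.5 kcal/mol of a difference; the counts compare one setting with the other and give no verdict on the continuum model.

In this pair the difference changes by 0.8 kcal/mol, within the rule's 1.0 kcal/mol; the ranking is the same both times: the 3-furyl member lies lower in the gas phase and in the conductor-like model of acetonitrile.

How often such an estimate holds was counted on some computed cases of the class; for further cases it may hold less often.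

With the geometries unchanged, a better level, ωB97M-V/def2-TZVP, gives gas-phase reaction energies of -50.5 kcal/mol for the difluoromethyl member and -52.0 kcal/mol for the 3-furyl member.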